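The question is what barrier the step `O=C1CC[N+:2](=[CH2:9])[N-:7]1.C[Se][CH:4]=[CH2:5]>>C[Se][C@H:4]1[N:7]2C(=O)CC[N:2]2[CH2:9][CH2:5]1` has and what its transition state looks like.

The forecaster thought of C9 as the electrophilic end of the dipole and of N7 as its nucleophilic end. It reasoned that the amide carbonyl should pull some charge away from N7 and leave the dipole somewhat electron-poor.

As drawn, from left to right, this step is a 1,3-dipolar cycloaddition of an azomethine imine to an alkene. Partner A is `[CH2:9]=[N+:2]1CCC(=O)[N-:7]1`, which bears N2, N7 and C9, and partner B is `[CH2:5]=[CH:4][Se]C`, which bears C4 and C5. In partner A, a five-membered ring holds N2, N7, the carbonyl carbon and two further carbons, and C9 stands outside that ring, joined to N2 by a double bond. N2 bears the formal positive charge and N7 the formal negative charge. Partner B carries the methylseleno group on C4, and C5 is the end carbon of its double bond. Two bonds form, C9-C5 and N7-C4. C9-N2 drops to a single bond, and C5-C4 drops to a single bond. In the product, N2 and N7 are bonded to each other and stand in both rings.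

The forecaster judged partner B an electron-rich alkene, and it reasoned that the selenium lone pair should feed electron density into the double bond. It expected C5 to be nucleophilic and C4 to be able to stabilise positive charge through the selenium. The forecaster concluded that donation from the alkene into the dipole should be the main interaction. It inferred that C9-C5 should be well developed at the transition state, and it expected N7-C4 to stay clearly longer. The forecaster guessed a length for each of the two.

The forecaster argued that turning a pi bond and a charge-separated dipole into two sigma bonds should release much energy. It concluded that the transition state should be early, with only modest bond formation and little pyramidalisation at C4. The forecaster thought this cyclic dipole reactive, and it expected the donor-bearing alkene to lower the barrier further. From these grounds the forecaster guessed a figure for the barrier.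

Turning to the calculation, the geometry comes first. The optimised saddle point shows a C9-C5 distance of 2.07 Å at the transition state. The forecast of 2.18 Å for C9-C5 came out 0.11 Å too long, which counts as a hit. The other new bond stands with an N7-C4 distance of 2.47 Å. The forecast of 2.55 Å for N7-C4 came out 0.08 Å too long, which counts as a hit. For scale, the finished bonds have a C9-C5 distance of 1.54 Å at the product end of the path and an N7-C4 distance of 1.43 Å.

For the state of the bonds, the charges are IAO charges and the bond orders are of Wiberg's kind, in the IAO basis, at B3LYP-D3(BJ)/def2-SVP. The transition state carries a bond order of 0.45 for C9-C5 at the transition state and a bond order of 0.21 for N7-C4. Of the old double bonds, the same structure keeps a bond order of 1.35 for C9-N2 and a bond order of 1.50 for C5-C4. C9-C5 stands at 45% of its change in bond order, and N7-C4 stands at 20% of its change in bond order. On average the two forming bonds stand at 33% of their change in bond order. The step has a synchronicity of 0.62 at the transition state. Along the path C9-C5 changes before N7-C4. Concerning the position of the transition state, the blind forecast that the transition state would be early holds: this is an early transition state.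

What remains is the energy. For these numbers, unless something else is named, barriers are counted from the separated molecules and given in electronic energy, in the gas phase, at ωB97M-V/def2-TZVP//B3LYP-D3(BJ)/def2-SVP. Reaching the saddle-point geometry takes 13.5 kcal/mol of electronic energy to distort partner A into its transition-state shape at B3LYP-D3(BJ)/def2-SVP in the gas phase. Partner B needs 8.4 kcal/mol of electronic energy to distort partner B into its transition-state shape at B3LYP-D3(BJ)/def2-SVP in the gas phase. The two then meet with an electronic interaction energy of -21.4 kcal/mol between the two distorted partners at the transition state at B3LYP-D3(BJ)/def2-SVP in the gas phase. The whole step has a reaction energy that comes to -46.0 kcal/mol between the separate, relaxed molecules of the two sides, in electronic energy at ωB97M-V/def2-TZVP//B3LYP-D3(BJ)/def2-SVP in the gas phase. The climb itself comes out as a barrier of 6.9 kcal/mol above the separated molecules, in electronic energy at ωB97M-V/def2-TZVP//B3LYP-D3(BJ)/def2-SVP in the gas phase. The blind forecast of 13.5 kcal/mol for the barrier in electronic energy above the separated molecules at ωB97M-V/def2-TZVP//B3LYP-D3(BJ)/def2-SVP in the gas phase came out 6.6 kcal/mol too high.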